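Let us write the step on the board: `C[O:6][CH:8]1ON[C:1](=O)[O:5]1>>C[O:6][C:1](=O)NO[CH:8]=[O:5]`. Four bonds concern us. C1-O6 forms, C1-O5 breaks, C8-O6 breaks, and C8-O5 rises to a double bond.

We read the drawing slowly. The reactant is a five-membered ring of C8, an oxygen, a nitrogen, C1 and O5. C8 carries three oxygens: O6 of the methoxy group, O5, and the ring oxygen bonded to nitrogen. C1 carries O5, its carbonyl oxygen and the nitrogen. On the product side the ring is open. The methoxy oxygen O6 now sits on C1, next to the carbonyl oxygen and the nitrogen, and C8 keeps O5 and the oxygen bonded to nitrogen, as a formyl group at the end of the chain.

At the saddle point the reacting atoms C1, O5, C8 and O6 form a ring of four atoms. This saddle point and the minima on both sides are optimised at B3LYP-D3(BJ)/def2-SVP, and every other level we bring in is a single point on those structures.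

So we ask: how high is the barrier at the level that gave the geometries? What separates the two ends of the step? And how far do these numbers differ at the other levels?

One convention goes on the board: what follows is electronic energy at B3LYP-D3(BJ)/def2-SVP in the gas phase wherever nothing else is named, with each barrier counted from the minimum at the reactant end of the path. The calculation gives the step a barrier of 55.7 kcal/mol in electronic energy above the minimum at the reactant end of the path at B3LYP-D3(BJ)/def2-SVP in the gas phase. For the overall change we write down a reaction energy of -1.1 kcal/mol in electronic energy between the minima at the two ends of the path at B3LYP-D3(BJ)/def2-SVP in the gas phase.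

Next comes M06-2X/def2-TZVP. Here the step has a barrier of 59.6 kcal/mol in electronic energy above the minimum at the reactant end of the path at M06-2X/def2-TZVP//B3LYP-D3(BJ)/def2-SVP in the gas phase. Beside it we note a reaction energy of 3.3 kcal/mol in electronic energy between the minima at the two ends of the path at M06-2X/def2-TZVP//B3LYP-D3(BJ)/def2-SVP in the gas phase. Set against B3LYP-D3(BJ)/def2-SVP, M06-2X/def2-TZVP//B3LYP-D3(BJ)/def2-SVP raises the barrier, counted from the minimum at the reactant end of the path, by 3.9 kcal/mol, both in electronic energy in the gas phase.

The third level on the board is ωB97M-V/def2-TZVP. Its single points come to a barrier of 55.9 kcal/mol in electronic energy above the minimum at the reactant end of the path at ωB97M-V/def2-TZVP//B3LYP-D3(BJ)/def2-SVP in the gas phase. Next to that we write a reaction energy of 2.4 kcal/mol in electronic energy between the minima at the two ends of the path at ωB97M-V/def2-TZVP//B3LYP-D3(BJ)/def2-SVP in the gas phase. Set against B3LYP-D3(BJ)/def2-SVP, ωB97M-V/def2-TZVP//B3LYP-D3(BJ)/def2-SVP moves the barrier, counted from the minimum at the reactant end of the path, by 0.2 kcal/mol, which counts as about the same, both in electronic energy in the gas phase.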